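I start with what is drawn. One ylide, `C=C/[CH:7]=[N+:5](\[CH2-:1])C`, has a vinyl group on C7. The other, `[CH2-:1]/[N+:5](C)=[CH:7]\[C:9](C)=O`, has an acetyl group on C7, joined through its carbonyl carbon C9. Everything else stays fixed. N5 carries a methyl group and links C1 and C7 in both. C1 is a bare methylene end. The partner in both is `[CH2:6]=[CH:8][Se]C`. Its C8 bears the methylseleno group, and its C6 is the bare methylene end of the double bond.

Now the bonds. C7-C6 forms. C1-C8 forms. C6-C8 drops to a single bond, and so does N5-C7. Each product is a five-membered ring with N5 in it. I fix the place of the change: the group sits directly on C7, an atom that takes on a new bond. It does not sit on C1, C6 or C8.

What should such a group do to the barrier? Before any number, I write down what a forecaster expected from the structures alone. The forecaster reasoned that selenium on C8 would raise the filled orbital of the alkene. It reasoned that the pairing to watch would be that filled orbital with the empty orbital of the ylide. It argued that the ylide with the lower empty orbital should react with the lower barrier. It judged that the acetyl group would pull density out of the ylide and lower that orbital. It thought the vinyl group would have a weaker effect. It expected the acetyl member to have the lower barrier, and it guessed a size for the gap.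

Unless something else is named, an energy here is an electronic energy at ωB97M-V/def2-TZVP on geometries from B3LYP-D3(BJ)/def2-SVP in the gas phase, and a barrier is counted from the separated molecules. The blind forecast that the acetyl member would have the lower barrier does not hold: the barrier in electronic energy above the separated molecules at ωB97M-V/def2-TZVP//B3LYP-D3(BJ)/def2-SVP in the gas phase for the vinyl member, -0.7 kcal/mol, is lower than that for the acetyl member, 3.7 kcal/mol. As for the size of the gap, the blind forecast of 2.0 kcal/mol for the gap by which the acetyl member would lie below the other, both barriers taken in electronic energy above the separated molecules at ωB97M-V/def2-TZVP//B3LYP-D3(BJ)/def2-SVP in the gas phase, came out 6.4 kcal/mol too large. For the swap on C7, the barrier in electronic energy above the separated molecules at ωB97M-V/def2-TZVP//B3LYP-D3(BJ)/def2-SVP in the gas phase of the vinyl member lies 4.4 kcal/mol below that of the acetyl member.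

Now I open each transition state. Each is endo, and in the acetyl one the carbonyl group is turned s-cis to the reacting N5-C7 double bond. I need a yardstick for bond change. By bond order is meant the Wiberg bond order in the IAO basis, at B3LYP-D3(BJ)/def2-SVP. The transition state is early in both members.

The changed atom sends me to C7-C6. I ask how that bond compares across the pair. The two members are about the same in the mean share of their change in bond order that the two forming bonds have made and the share of its change in bond order that C7-C6 has made, all at the transition state. I commit to that and move on.

The other new bond is C1-C8, at the other terminus of the ylide. Its share comes next: the share of its change in bond order that C1-C8 has made at the transition state of the vinyl member, 26%, is smaller than that at the transition state of the acetyl member, 33%. Within the vinyl member, I set its two new bonds side by side. At the transition state of the vinyl member, C1-C8 and C7-C6 are about equally far along.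

How evenly do the two new bonds move in each member? The synchronicity at the transition state of the acetyl member, 0.89, is smaller than that at the transition state of the vinyl member, 0.95.

Then I go to where the step ends. Both products are the rings I drew at the start. The reaction energy in electronic energy between the separate, relaxed molecules of the two sides at ωB97M-V/def2-TZVP//B3LYP-D3(BJ)/def2-SVP in the gas phase for the vinyl member, -68.2 kcal/mol, is lower than that for the acetyl member, -56.3 kcal/mol.

I close with the barriers once again: the barrier in electronic energy above the separated molecules at B3LYP-D3(BJ)/def2-SVP in the gas phase for the vinyl member, -2.8 kcal/mol, is lower than that for the acetyl member, 0.3 kcal/mol.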